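`C[CH2:7][C:9](=O)[NH:6][CH:8]=O`

Start with the ring of four reacting atoms at the saddle point, C7, C9, N6 and C8, in this step: `C[CH2:7][C:9](=O)[NH:6][CH:8]=O>>C[CH2:7][CH:8]=O.O=[C:9]=[NH:6]`. Sorted by what happens to the bonds, this step stands with steps that start from one molecule, from two public data sets, recomputed at one level, in which likewise a carbon-carbon bond forms, a carbon-carbon bond breaks, a carbon-nitrogen bond breaks and a carbon-nitrogen single bond becomes a double bond. Membership goes by the changing bonds and by which of them share an atom, not by what else the molecule bears; the largest member has 10 non-hydrogen atoms. What do you have at the start, then? The reactant `C[CH2:7][C:9](=O)[NH:6][CH:8]=O` is one open chain in which N6, bearing a hydrogen, stands between two carbonyl carbons, C9 and C8. Which groups sit on those two carbons? C9 bears its oxygen and C7, a methylene carbon with two hydrogens and a methyl group. C8 is a formyl carbon, bearing its oxygen and one hydrogen. Now read the changes off the labels, and you find four of them. C7-C9 breaks and N6-C8 breaks. C7-C8 forms as the new carbon-carbon bond, and N6-C9 rises to a double bond. What do you hold at the end? Two molecules. One is propanal, `C[CH2:7][CH:8]=O`, where C8 now bears C7, its oxygen and its hydrogen. The other is isocyanic acid, `[NH:6]=[C:9]=O`, where C9 has double bonds to N6 and to its oxygen, and N6 bears its hydrogen. Both barriers count from the minimum at the reactant end of the path, at B3LYP-D3(BJ)/def2-SVP in the gas phase, with geometries and harmonic frequencies of that level; in this class one molecule passes through the saddle point. At absolute zero the vibrations still hold energy, the zero-point energy; its change up to the saddle point corrects the electronic barrier. -3.5 kcal/mol: that is the correction of this step, whose barrier is 88.1 kcal/mol in electronic energy and 84.6 kcal/mol with zero-point energy. Over 151 counted steps of the class: a median correction of -3.2 kcal/mol, -4.2 kcal/mol to -2.4 kcal/mol for four in five; this step's correction lies inside that range. Taking 3.2 kcal/mol off the electronic barrier of each of these steps gave the one with zero-point energy to within 1.0 kcal/mol in at least four cases in five: the margin to keep. The rule's answer for this step is 84.9 kcal/mol, the calculated barrier 84.6 kcal/mol; they part by 0.3 kcal/mol: inside the margin.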